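The bonds at stake can be read from `Fc1ccc([C:6]2([C:1](=[O:7])[N-:4][Cl:5])CC2)cc1>>Fc1ccc([C:6]2([N:4]=[C:1]=[O:7])CC2)cc1.[Cl-:5]`: C6-N4 forms, C6-C1 breaks and N4-Cl5 breaks. In the same step C1-N4 rises to a double bond. The chlorine atom leaves as the anion `[Cl-:5]`, and the neutral product is `[O:7]=[C:1]=[N:4][C:6]1(c2ccc(F)cc2)CC1`. Read as a drawing, this is a shift of C6 from C1 to N4 with the loss of Cl5.

All four members of the series share this change, and all four start as an anion with the formal negative charge on N4. Each reactant also contains a three-membered carbon ring. C6 belongs to that ring and holds C1, and the bonds of the ring itself are drawn alike on both sides. What differs is the group on C6, the very atom that changes partners. That group stands directly on C6, two bonds from C1 and, in the reactant, three bonds from N4.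

Three members place a benzene ring there: `[O:7]=[C:1]([N-:4][Cl:5])[C:6]1(c2ccc(F)cc2)CC1` with a fluorine atom on the ring carbon opposite the point of attachment, `[O:7]=[C:1]([N-:4][Cl:5])[C:6]1(c2ccccc2)CC1` with a hydrogen atom in that place, and `COC(=O)c1ccc([C:6]2([C:1](=[O:7])[N-:4][Cl:5])CC2)cc1` with an ester group in that place. In these three the difference lies on the ring carbon opposite the one bound to C6, and none of the bonds that change touches it. The fourth, `CC(C)(C)[C:6]1([C:1](=O)[N-:4][Cl:5])CC1`, has no benzene ring: a saturated carbon bearing three methyl groups is bound to C6, and the atom next to the reacting centre is of another kind.

Two questions stand open. How high is the barrier to this shift, and how does it respond to the group on C6? Which other quantity changes from member to member along with it?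

Unless something else is named, an energy here is an electronic energy at ωB97M-V/def2-TZVP on geometries from B3LYP-D3(BJ)/ma-def2-SVP (with p functions on hydrogen) in a conductor-like polarizable continuum model of water and a barrier is counted from the reactant at its lowest located minimum; the geometries were optimised in that medium too. Beginning with the two members that differ by one fluorine atom in place of a hydrogen atom, the barrier in electronic energy above the reactant at its lowest located minimum at ωB97M-V/def2-TZVP//B3LYP-D3(BJ)/ma-def2-SVP (with p functions on hydrogen) in a conductor-like polarizable continuum model of water for the 4-fluorophenyl member, 20.4 kcal/mol, and that for the phenyl member, 20.3 kcal/mol, are about the same. Next, the ring with the ester group is set beside the saturated group: the barrier in electronic energy above the reactant at its lowest located minimum at ωB97M-V/def2-TZVP//B3LYP-D3(BJ)/ma-def2-SVP (with p functions on hydrogen) in a conductor-like polarizable continuum model of water for the 4-(methoxycarbonyl)phenyl member, 20.9 kcal/mol, is higher than that for the tert-butyl member, 19.8 kcal/mol. Over the four members the calculation finds a range of 1.1 kcal/mol between the lowest and the highest value of the barrier in electronic energy above the reactant at its lowest located minimum at ωB97M-V/def2-TZVP//B3LYP-D3(BJ)/ma-def2-SVP (with p functions on hydrogen) in a conductor-like polarizable continuum model of water in the series.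

The energy of the whole change is the next thing to ask about. How does the reaction energy go from member to member? In rising order of the reaction energy in electronic energy between the separate, relaxed molecules of the two sides at ωB97M-V/def2-TZVP//B3LYP-D3(BJ)/ma-def2-SVP (with p functions on hydrogen) in a conductor-like polarizable continuum model of water: the tert-butyl member, -38.2 kcal/mol; the phenyl member, -34.6 kcal/mol, and the 4-fluorophenyl member, -34.4 kcal/mol, and the 4-(methoxycarbonyl)phenyl member, -33.6 kcal/mol, about the same.

A second quantity is the geometry of the saddle point itself, and three distances describe it, one for each bond that forms or breaks. Bond orders are Wiberg bond orders in the IAO basis and charges are IAO charges, at B3LYP-D3(BJ)/ma-def2-SVP (with p functions on hydrogen). How far has each bond come in each member? The optimised structures have 2.05 Å for C6-N4 and 1.67 Å for C6-C1 and 2.42 Å for N4-Cl5 at the transition state of the 4-fluorophenyl member, alongside 2.06 Å for C6-N4 and 1.67 Å for C6-C1 and 2.42 Å for N4-Cl5 at the transition state of the phenyl member. Next come 2.05 Å for C6-N4 and 1.66 Å for C6-C1 and 2.43 Å for N4-Cl5 at the transition state of the tert-butyl member, and 2.04 Å for C6-N4 and 1.67 Å for C6-C1 and 2.42 Å for N4-Cl5 at the transition state of the 4-(methoxycarbonyl)phenyl member.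

How does N4-Cl5 stand beside the two bonds at C6? N4-Cl5 is further along than C6-N4 at the transition state of the 4-fluorophenyl member, and at the transition state of the 4-fluorophenyl member, C6-C1 is less advanced than N4-Cl5. The same question goes to the member with the saturated group on C6. At the transition state of the tert-butyl member, C6-N4 is less advanced than N4-Cl5, and N4-Cl5 is further along than C6-C1 at the transition state of the tert-butyl member. As for the place of the saddle point on the path, the transition state is central in all four members.

Charge is the next quantity. As drawn, the negative charge stands on N4 in the reactant and on Cl5 in the product. What does the departing chlorine atom carry at the saddle point? The calculation has Cl5 with a charge of -0.71 e at the transition state of the 4-fluorophenyl member and Cl5 with a charge of -0.71 e at the transition state of the phenyl member. Beside these stand Cl5 with a charge of -0.73 e at the transition state of the tert-butyl member and Cl5 with a charge of -0.71 e at the transition state of the 4-(methoxycarbonyl)phenyl member.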